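At the reactant end of the path no bond has begun to change, and the atoms stand as the left side of this reaction draws them: `O=S(=O)(c1ccccc1)[N:1]=[N+:3]=[N-:4].CC(=O)[C:9]#[CH:7]>>CC(=O)[c:9]1[n:4][n:3][n:1](S(=O)(=O)c2ccccc2)[cH:7]1`. That side holds two molecules. The one is benzenesulfonyl azide, `[N-:4]=[N+:3]=[N:1]S(=O)(=O)c1ccccc1`, with a chain of three nitrogen atoms, N1, N3 and N4, joined as drawn by two double bonds. N1 carries the sulfonyl group, whose sulfur also bears two oxygen atoms and a phenyl ring. N3 carries a formal positive charge, and N4, at the open end of the chain, a formal negative charge. The other molecule is the alkyne `[CH:7]#[C:9]C(C)=O`, with a carbon-carbon triple bond between C7 and C9. C7 is the terminal carbon and bears one hydrogen. C9 bears the acetyl group, so the carbonyl carbon of a ketone is joined directly to this alkyne carbon. The right side holds a single molecule, the triazole `CC(=O)c1cn(S(=O)(=O)c2ccccc2)nn1`.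

The step drawn here, read from left to right, is a 1,3-dipolar cycloaddition of an azide to an alkyne.

Two new bonds are needed, and the labels say which. N1-C7 forms between the nitrogen that carries the sulfonyl group and the carbon that carries the hydrogen. N4-C9 forms between the open end of the nitrogen chain and the carbon that carries the acetyl group. The two new bonds close the triazole ring, which runs from N1 through N3, N4, C9 and C7 and back to N1. The bonds N1-N3, N3-N4 and C7-C9 all stay in the product, each still linking the same two atoms, and in the drawing each goes from a multiple bond to a ring bond of the triazole. The formal charges on N3 and N4 are gone from the product as drawn. There the sulfonyl group stands on the ring nitrogen N1, the acetyl group stands on the ring carbon C9, and C7, with its hydrogen, lies between them. At the saddle point the reacting atoms form a ring of five atoms. The drawings give the two ends of the path; how far N1-C7 and N4-C9 have come at the saddle point, and where this step stands among its like, they leave open.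

Counted from the complex of the two partners, the energies are electronic, at B3LYP-D3(BJ)/def2-SVP in the gas phase; how far a bond has come is measured by the share made of its change in Wiberg bond order from end to end of the path. 20.8 kcal/mol is the barrier, -63.5 kcal/mol the reaction energy. The saddle point in numbers: N1-C7 2.05 Å (bond order 0.35) and N4-C9 2.29 Å (bond order 0.27). At the saddle point the two forming bonds have come 24% of their way on the mean; its class, 153 steps computed alike, has a median of 22%, with eight of ten from 21% to 24%: this step lies at the upper edge of that span, within a point of its end. These steps split at their median reaction energy, -66.5 kcal/mol: the more downhill half has its saddle points at a median of 21%, the other half at 22%: within a point of each other: in this class the two halves do not part; this step is of the less downhill half. Its class beside two others computed alike, in the order of their median reaction energies; each gives that median and the median of how far the bonds have come at the saddle points: this step's class, 153 steps: -66.5 kcal/mol, 22%; a 1,3-dipolar cycloaddition of an azide to an alkene, 468 steps: -20.4 kcal/mol, 35%; a [2+2] cycloreversion of a beta-lactone to a ketene and a carbonyl compound, 164 steps: +25.2 kcal/mol, 62%. On a next step of this step's class allow for 2 points to either side of the class's median: eight of ten or more of its steps lie within that.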